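Let us begin with what the forecaster had on the board. It saw the structures, the bonds that change, the level and the medium; the numbers of the calculation stayed hidden from it. We write the step out: `n1c(nsc1N1CCN(CC1)C([C@H]1C[C@@H](C(=O)N2CSCC2)[N:2]([C@H]1C)CCC[CH2:9][Br:4])=O)C>>N1(CCSC1)C([C@@H]1C[C@@H]([C@H](C)[N+:2]12CCC[CH2:9]2)C(=O)N1CCN(c2snc(C)n2)CC1)=O.[Br-:4]`. The drawing shows a displacement of bromide by an amine of the same chain, which closes a ring. In the reactant, N2 is a ring nitrogen bearing a chain of four carbons, C9 is the terminal carbon of that chain, and Br4 sits on C9. N2-C9 forms and C9-Br4 breaks. The product has a new five-membered ring and a positively charged nitrogen, and bromide stands beside it as the second product.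

The forecaster reasoned that a neutral molecule turning into a cation and an anion in the gas phase would have nothing around it to stabilise the growing charges. The forecaster judged the five-membered closure favourable. The forecaster argued that the two substituted ring carbons beside N2 and the neighbouring carboxamide group should raise the barrier. Bromide should be a good leaving group, and the forecaster thought the large polarisable molecule would help to absorb charge. From this balance the forecaster inferred a figure for the barrier.

The forecaster reasoned that C9-Br4 should stretch beyond its normal length until the ion pair gained enough electrostatic stabilisation. The forecaster argued that N2-C9 should be fairly advanced at the saddle point. The forecaster assumed that the tethered approach and the flanked nitrogen would keep N2-C9 from getting much shorter.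

Now to the calculation. Behind energies and structures stands a neural network potential, OrbMol v2. For all that comes next, barriers count from the minimum on the reactant side, as gas-phase electronic energy. For the balance of the step, we write down a -1.9 kcal/mol reaction energy from the first minimum to the last, with the products together as an ion pair. How high is the climb? The step comes out with a barrier of 32.1 kcal/mol. The blind guess of 25.0 kcal/mol for the barrier lay 7.1 kcal/mol too low. One starting conformer stands behind the barrier.

Next come the two bonds, and the bond orders are Wiberg values, by GFN2-xTB. On the leaving side, the board carries a bond order of 0.49 for C9-Br4 at the saddle point. Beside it we write a C9-Br4 distance of 1.96 Å at the path's reactant end and a C9-Br4 distance of 2.58 Å in the transition structure. The forecast of 2.58 Å for C9-Br4 was right to the printed digit.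

The other bond carries a bond order of 0.38 for N2-C9. For its lengths we write an N2-C9 distance of 1.50 Å at the end of the path and an N2-C9 distance of 1.94 Å at the saddle. The guess of 2.05 Å for N2-C9 lay 0.11 Å too long. The potential was trained to match ωB97M-V/def2-TZVPD.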